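Student: What happens when these two molecules meet, and do the two new ring bonds appear at once?

Tutor: Which of those two bonds moves first, and how high is the climb on the way there? Start from the drawing: `c1csc([C:1]#[N+:4][O-:3])c1.O=[N+]([O-])[CH:8]=[CH2:5]>>O=[N+]([O-])[C@@H:8]1[O:3][N:4]=[C:1](c2cccs2)[CH2:5]1`.

The step drawn here, read from left to right, is a 1,3-dipolar cycloaddition of a nitrile oxide to an alkene.

Partner A is `[O-:3][N+:4]#[C:1]c1cccs1`, which bears C1, O3 and N4, and partner B is `[CH2:5]=[CH:8][N+](=O)[O-]`, which bears C5 and C8. Now read the labels slowly. In partner A, C1 carries the thiophene ring and is triple-bonded to N4, and N4 carries O3. In partner B, C5 is the methylene end of the double bond, and C8 carries the nitro group.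

Two bonds form: C1-C5 and O3-C8. The product holds a five-membered ring made of O3, N4, C1, C5 and C8. C5-C8 drops to a single bond. C1-N4, drawn triple in partner A, is drawn double in the product. The thiophene ring stays on C1, and the nitro group stays on C8, which is now a ring carbon bonded to O3.

That leaves several open questions. How long are the new bonds at the saddle point? How far has the whole system travelled by then? Do the two bonds change in sequence, and does the path pause anywhere between the ends?

We need one definition for the answers. By bond order is meant the Wiberg bond order in the IAO basis, by charge the IAO charge, at B3LYP-D3(BJ)/def2-SVP.

At the saddle point, the optimised structure has lengths of 2.14 Å for C1-C5 and 2.34 Å for O3-C8 at the transition state. For comparison, the finished ring has C1-C5 at 1.51 Å at the product end of the path and O3-C8 at 1.41 Å. Turning to bond orders, the bond order of C1-C5 at the transition state, 0.33, is larger than that of O3-C8, 0.20. The bonds that the partners brought along stand at a bond order of 2.02 for C1-N4 at the transition state, a bond order of 1.61 for C5-C8 and a bond order of 1.44 for O3-N4.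

How far along the road is that? The two forming bonds have made 27% of their change in bond order on average, and the transition state is early.

Now your question about timing. Along the path C1-C5 changes before O3-C8, and the path runs in one stage. The saddle point has a single imaginary frequency of 390i cm-1, and of the stretching of the two forming bonds in the imaginary mode, C1-C5 makes up 67%.

Which pairing of frontier orbitals lies closer in energy? Here, the gap from the HOMO of partner A to the LUMO of partner B at B3LYP-D3(BJ)/def2-SVP, 3.6 eV, is smaller than the gap from the HOMO of partner B to the LUMO of partner A at B3LYP-D3(BJ)/def2-SVP, 6.5 eV.

That brings us to the energies. The setting, unless another is named: electronic energy, ωB97M-V/def2-TZVP//B3LYP-D3(BJ)/def2-SVP, the gas phase, with a barrier measured from the complex of the two partners.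

The climb from the complex comes out as a 15.7 kcal/mol barrier at ωB97M-V/def2-TZVP//B3LYP-D3(BJ)/def2-SVP in the gas phase, in electronic energy, above the complex of the two partners.

What does it cost to bend each partner into shape? The calculation answers for each molecule separately: the electronic distortion energy of partner A at B3LYP-D3(BJ)/def2-SVP in the gas phase, 17.0 kcal/mol, is larger than that of partner B, 4.4 kcal/mol.

How do those costs meet the attraction between the partners? For the separated molecules, the 17.0 kcal/mol of electronic energy to distort partner A, the 4.4 kcal/mol of electronic energy to distort partner B and the electronic interaction energy of -15.1 kcal/mol between them add up to the barrier of 6.3 kcal/mol in electronic energy above the separated molecules at B3LYP-D3(BJ)/def2-SVP in the gas phase.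

And where does the step end? The path closes with a -46.8 kcal/mol reaction energy at ωB97M-V/def2-TZVP//B3LYP-D3(BJ)/def2-SVP in the gas phase, in electronic energy, between the minima at the two ends of the path.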